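In `[H]/[O+]=[C-:3]\[N:8](C)/[C:1](O)=N\N` the carbon C3 carries a formal negative charge and is drawn with a double bond to a protonated, positively charged oxygen. Its other neighbour is N8, which bears a methyl group and is also joined to C1. C1 holds a hydroxyl group and a double bond to a nitrogen that carries an amino group.

What has to happen to reach `C/[N:8]=[C:3](O)/[C:1](O)=N\N`? There C3 is bonded to C1, and N8 is no longer attached to C1. So C1-C3 forms and C1-N8 breaks, while C3-N8 rises to a double bond. The carbon C1 with its two substituents moves from N8 to the neighbouring C3, and the oxygen on C3 ends as a plain hydroxyl group.

Which atoms take part at the saddle point? Only C1, C3 and N8 are involved, and at the transition state these reacting atoms form a ring of three atoms.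

How high is the climb to that ring, and how does the number depend on the level chosen for the energy? The convention comes before any value: the level is B3LYP-D3(BJ)/def2-SVP in the gas phase and the energies are given in electronic energy, unless something else is named; a barrier is counted from the minimum at the reactant end of the path. The saddle point and the minima on both sides were optimised at that level, and every other level is a single point on those structures.

For the geometry's own level the calculation finds a barrier of 38.2 kcal/mol in electronic energy above the minimum at the reactant end of the path at B3LYP-D3(BJ)/def2-SVP in the gas phase. The step ends with a -34.1 kcal/mol reaction energy in electronic energy between the minima at the two ends of the path at B3LYP-D3(BJ)/def2-SVP in the gas phase.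

What does the same basis set give once the dispersion correction is left out? The result is a barrier of 38.5 kcal/mol in electronic energy above the minimum at the reactant end of the path at B3LYP/def2-SVP//B3LYP-D3(BJ)/def2-SVP in the gas phase. Set against the geometry's own level, in electronic energy in the gas phase, the change from B3LYP-D3(BJ)/def2-SVP to B3LYP/def2-SVP//B3LYP-D3(BJ)/def2-SVP moves the barrier, counted from the minimum at the reactant end of the path, by 0.3 kcal/mol, which counts as about the same. The energy of the step comes out as a -34.9 kcal/mol reaction energy in electronic energy between the minima at the two ends of the path at B3LYP/def2-SVP//B3LYP-D3(BJ)/def2-SVP in the gas phase.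

Next comes a level with another name in both parts. Here the single points yield a barrier of 38.0 kcal/mol in electronic energy above the minimum at the reactant end of the path at M06-2X/def2-TZVP//B3LYP-D3(BJ)/def2-SVP in the gas phase. As for the shift, in electronic energy in the gas phase, the change from B3LYP-D3(BJ)/def2-SVP to M06-2X/def2-TZVP//B3LYP-D3(BJ)/def2-SVP moves the barrier, counted from the minimum at the reactant end of the path, by 0.2 kcal/mol, which counts as about the same. Between the two minima this level has a -32.9 kcal/mol reaction energy in electronic energy between the minima at the two ends of the path at M06-2X/def2-TZVP//B3LYP-D3(BJ)/def2-SVP in the gas phase.

What of the remaining level? Its single points return a barrier of 39.8 kcal/mol in electronic energy above the minimum at the reactant end of the path at ωB97M-V/def2-TZVP//B3LYP-D3(BJ)/def2-SVP in the gas phase, and for the step itself a -31.8 kcal/mol reaction energy in electronic energy between the minima at the two ends of the path at ωB97M-V/def2-TZVP//B3LYP-D3(BJ)/def2-SVP in the gas phase. For the shift of the climb, in electronic energy in the gas phase, the change from B3LYP-D3(BJ)/def2-SVP to ωB97M-V/def2-TZVP//B3LYP-D3(BJ)/def2-SVP raises the barrier, counted from the minimum at the reactant end of the path, by 1.6 kcal/mol.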